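I start with the groups on the left-hand structure, `C/[CH:1]=[CH:4]/[CH2:9][O:8]/[CH:5]=[CH:3]/c1ccc(C#N)cc1`. C1 carries a methyl group. C1 is double-bonded to C4. C4 is joined to C9, a methylene carbon. C9 is bonded to O8, and O8 to C5, so this is an ether oxygen with two different carbon arms. C5 is double-bonded to C3. C3 carries a benzene ring, with a cyano group para on that ring. So the oxygen stands between an allyl arm and a vinyl arm.

Now the right-hand structure, `C[C@H:1]([CH:4]=[CH2:9])[C@H:3](c1ccc(C#N)cc1)[CH:5]=[O:8]`. C3 holds the benzene ring and also C5, and C5 is now an aldehyde carbon with O8. C1 keeps its methyl group, and C4 with C9 makes a terminal vinyl group. C1 and C3 are both drawn as stereocentres on this side. The new bond joins two substituted carbons. The methyl group and the cyano group stay outside every bond change as drawn.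

I list the changes. C3-C1 forms. O8-C9 breaks. C5-O8 rises to a double bond. C9-C4 rises to a double bond. C3-C5 drops to a single bond. C4-C1 drops to a single bond.

The step drawn here, read from left to right, is a Claisen-type [3,3]-sigmatropic rearrangement of an allyl vinyl or allyl aryl ether, sulfide or amine.

I fix my conventions now: unless the sentence names something else, read every energy as electronic energy at B3LYP-D3(BJ)/def2-SVP in the gas phase and every barrier as measured from the minimum at the reactant end of the path. The charges are IAO charges and the bond orders are of Wiberg's kind, in the IAO basis.

I walk the path with my eye on C3-C1 and O8-C9. 2% of the way along the stretch of the path in which the bonds change, the electronic energy at B3LYP-D3(BJ)/def2-SVP in the gas phase lies 12.2 kcal/mol above the minimum at the reactant end of the path; C3-C1 measures 2.73 Å (bond order 0.03), O8-C9 measures 1.50 Å (0.86).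

How high is the barrier on this path? The calculation arrives at a barrier of 24.4 kcal/mol at B3LYP-D3(BJ)/def2-SVP in the gas phase, in electronic energy, above the minimum at the reactant end of the path. Beside it stands a barrier of 30.2 kcal/mol at ωB97M-V/def2-TZVP//B3LYP-D3(BJ)/def2-SVP in the gas phase, in electronic energy, above the minimum at the reactant end of the path.

Where on the path does the transition state lie? The transition state lies at 40% of the stretch of the path in which the bonds change. At the transition state, C1, C4, C9, O8, C5 and C3 form a ring of six atoms, and that ring is a chair.

Which of C3-C1 and O8-C9 has come further at that point? At the transition state, C3-C1 is less advanced than O8-C9.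

Do the two bonds change together or one after the other? Along the path C3-C1 lags behind O8-C9.

Where on the stretch does each of O8-C9 and C3-C1 reach its midpoint? O8-C9 is half changed at 31% of the stretch of the path in which the bonds change, and C3-C1 is half changed at 61% of that stretch.

The path has a single stage.

I return to C3-C1 and O8-C9 on the other side of the barrier. 97% of the way along the stretch of the path in which the bonds change, the electronic energy at B3LYP-D3(BJ)/def2-SVP in the gas phase lies 2.4 kcal/mol above the minimum at the reactant end of the path; C3-C1 measures 1.70 Å (bond order 0.86), O8-C9 measures 2.55 Å (0.03).

From the point at 97% of that stretch the energy has 11.0 kcal/mol yet to fall to the minimum at the product end of the path. The step comes to a reaction energy of -8.6 kcal/mol at B3LYP-D3(BJ)/def2-SVP in the gas phase, in electronic energy, between the minima at the two ends of the path.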